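`COC(=O)OC1(OC(=O)OC)C[C:2]([C:6](=[O:9])[O-:3])([N+:4](=[O:5])[O-:7])C1`

Start with the drawing, as with any substrate that lands on my desk. The ring has four carbons. One ring carbon holds two methyl carbonate groups, each joined through an oxygen, and the two methylene carbons next to it bear only hydrogens. The opposite ring carbon is C2, and it holds two groups of its own: a carboxylate on C6, with O3 and O9, and a nitro group on N4, with O5 and O7. C2 bears no hydrogen. In the carboxylate, C6-O9 is drawn double, and O3 is drawn single with the formal negative charge. In the nitro group, N4 has the formal positive charge, N4-O5 is drawn double, and O7 is drawn single with a formal negative charge.

The reaction as drawn is `COC(=O)OC1(OC(=O)OC)C[C:2]([C:6](=[O:9])[O-:3])([N+:4](=[O:5])[O-:7])C1>>COC(=O)OC1(OC(=O)OC)C[C:2](=[N+:4]([O-:5])[O-:7])C1.[C:6](=[O:9])=[O:3]`.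

The step drawn here, read from left to right, is a loss of carbon dioxide from a nitroacetate anion.

The drawn changes are short to write down. C6-C2 breaks. O3-C6 rises to a double bond, and C6, O3 and O9 make up the carbon dioxide. C2-N4 rises to a double bond and N4-O5 drops to a single bond. On the right side of the drawing, O5 and O7 each have a formal negative charge and N4 keeps its formal positive charge.

Now to the path. Energies are given in electronic energy at B3LYP-D3(BJ)/ma-def2-SVP (with p functions on hydrogen) in a conductor-like polarizable continuum model of water and a barrier is counted from the minimum at the reactant end of the path, unless something else is named; the geometries were optimised in that medium too. Also, by bond order is meant the Wiberg bond order in the IAO basis, by charge the IAO charge.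

The bond to watch is C6-C2, which joins the carboxylate carbon to the ring. At 6% of the stretch of the path in which the bonds change, the electronic energy at B3LYP-D3(BJ)/ma-def2-SVP (with p functions on hydrogen) in a conductor-like polarizable continuum model of water is 2.5 kcal/mol above the minimum at the reactant end of the path, with C6-C2 at 1.67 Å (bond order 0.78). The path has a single stage.

Where on the path does C6-C2 reach the midpoint of its change? C6-C2 has made half of its change by 47% of the stretch of the path in which the bonds change.

Where does the transition state lie? The transition state is reached at 69% of that stretch.

How high is the climb? The calculation gives a barrier of 14.8 kcal/mol above the minimum at the reactant end of the path, in electronic energy at B3LYP-D3(BJ)/ma-def2-SVP (with p functions on hydrogen) in a conductor-like polarizable continuum model of water. Beside it stands a barrier of 18.9 kcal/mol above the minimum at the reactant end of the path, in electronic energy at ωB97M-V/def2-TZVP//B3LYP-D3(BJ)/ma-def2-SVP (with p functions on hydrogen) in a conductor-like polarizable continuum model of water.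

How far has C6-C2 come at the transition state? Early or late is judged here by the bond order: the breaking bond has come 77% of its way at the transition state (early under 40%, late over 60%), which makes it late; the place on the way, in per cent of the stretch, is a second measure.

Look at C6-C2 once more. At 99% of the stretch of the path in which the bonds change, the electronic energy at B3LYP-D3(BJ)/ma-def2-SVP (with p functions on hydrogen) in a conductor-like polarizable continuum model of water is 13.0 kcal/mol above the minimum at the reactant end of the path, with C6-C2 at 2.62 Å (bond order 0.05). At 99% of that stretch the path is not yet at its end: the energy there lies 2.3 kcal/mol above the minimum at the product end of the path. The calculation gives a reaction energy that comes to 10.7 kcal/mol between the minima at the two ends of the path, in electronic energy at B3LYP-D3(BJ)/ma-def2-SVP (with p functions on hydrogen) in a conductor-like polarizable continuum model of water.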